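Which bonds have to be made and broken between the labelled atoms in `[CH:7]#[N+:8][NH-:3].COC(=O)[C:4](CO)=[CH2:2]>>COC(=O)[C@@:4]1(CO)[CH:7]=[N:8][NH:3][CH2:2]1`, and what does that make of each molecule? The step drawn here, read from left to right, is a 1,3-dipolar cycloaddition of a nitrile imine to an alkene. The bonds to make are C7-C4 and N3-C2, and both are new on the product side. No pair of bonded atoms comes apart: C4-C2 drops to a single bond, and C7-N8, triple as drawn in the reactant, is a double bond in the product. The nitrile imine `[CH:7]#[N+:8][NH-:3]` is an open chain of three heavy atoms: C7 carries one hydrogen, N8 in the middle carries a formal positive charge, and N3 carries one hydrogen and a formal negative charge. The alkene `[CH2:2]=[C:4](CO)C(=O)OC` has its double bond between C2, a methylene end, and C4, and C4 bears a methyl ester group and a hydroxymethyl group. The product `COC(=O)[C@@:4]1(CO)[CH:7]=[N:8][NH:3][CH2:2]1` is a five-membered ring of C4, C7, N8, N3 and C2, with no formal charge on either nitrogen. C4, bonded to C7, to C2 and to both of its groups, is a stereocentre there, drawn in one configuration. The two levels differ in how the energy is computed, not in the structures: the geometries are those of B3LYP-D3(BJ)/def2-SVP; electronic energies in the gas phase are used throughout; a reaction energy is the difference between the separate, relaxed molecules of the two sides. For this step the calculation gives a reaction energy of -62.0 kcal/mol at B3LYP-D3(BJ)/def2-SVP and of -54.7 kcal/mol at B3LYP-D3(BJ)/def2-TZVP; that is a shift of +7.3 kcal/mol. Over 323 counted steps of this class, the same change of level shifts the reaction energy by +6.8 kcal/mol in the median, by +5.8 kcal/mol to +9.1 kcal/mol in eight of ten; this step, one of those counted, lies inside that span. For a further step of this class, add 6.8 kcal/mol to the value at B3LYP-D3(BJ)/def2-SVP, and the result estimates that step's reaction energy at B3LYP-D3(BJ)/def2-TZVP, allowing 2.3 kcal/mol (how far that span reaches from its median); it is the shift's spread that the margin measures: how near either level comes to the true value is another matter. Worked on this step, -62.0 kcal/mol plus 6.8 kcal/mol makes -55.2 kcal/mol; at B3LYP-D3(BJ)/def2-TZVP the calculation gives -54.7 kcal/mol, 0.5 kcal/mol away, inside the margin. B3LYP-D3(BJ)/def2-TZVP puts this step's reaction energy too high: on the same geometries ωB97M-V/def2-TZVP gives -66.6 kcal/mol.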